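`O=c1o[cH:1][c:9](C(F)(F)F)[cH:4][cH:7]1.C1CC1[C:8]#[CH:6]>>O=C1O[C@@H:1]2[C:9](C(F)(F)F)=[CH:4][C@H:7]1[CH:6]=[C:8]2C1CC1`

`O=c1o[cH:1][c:9](C(F)(F)F)[cH:4][cH:7]1.[CH:6]#[CH:8]>>O=C1O[C@@H:1]2[C:9](C(F)(F)F)=[CH:4][C@H:7]1[CH:6]=[CH:8]2`

The two reactions drawn here belong to one class: read from left to right, each is a Diels-Alder reaction of a 2-pyrone with an alkyne.

The single change between the two structures lies on C8 of the alkyne: the cyclopropyl member carries a cyclopropyl group there, the hydrogen member a hydrogen atom. The alkyne is cyclopropylacetylene in the cyclopropyl member and acetylene in the hydrogen member; C6, its other end, bears a hydrogen atom in each. The other partner is one and the same pyrone. This molecule is a six-membered lactone ring made up of a ring oxygen, a carbonyl carbon and four other carbons, one of which bears a trifluoromethyl group. Read along the ring from the oxygen, these four carbons are C1, C9, C4 and C7, and C7 is bonded to the carbonyl carbon. The trifluoromethyl group stands on C9. In both reactions two bonds form, C7-C6 and C1-C8, and no bond breaks as drawn. C7-C4 and C9-C1 drop to single bonds, C4-C9 rises to a double bond, and the triple bond C6-C8 drops to a double bond. The changed group sits on C8, an atom that gains a bond through C1-C8. Each product is a bridged bicyclic lactone with C1 and C7 as bridgeheads: the ring oxygen and the carbonyl carbon form one bridge, C9 and C4 another, C6 and C8 the remaining one.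

The kind of energy and the medium stay the same throughout: electronic energy, in the gas phase; either member's barrier starts from the separated molecules; no lower barrier is named where the two lie within 1.0 kcal/mol; the energies at both levels rest on the geometries optimised at B3LYP-D3(BJ)/def2-SVP. At B3LYP/def2-SVP the barrier is 27.1 kcal/mol for the cyclopropyl member and 25.4 kcal/mol for the hydrogen member: the hydrogen member has the lower barrier, by 1.7 kcal/mol. The cyclopropyl member comes to a barrier of 17.6 kcal/mol at B3LYP-D3(BJ)/def2-SVP, the hydrogen member to one of 18.4 kcal/mol; the gap, 0.8 kcal/mol, is too close to call. The change from B3LYP/def2-SVP to B3LYP-D3(BJ)/def2-SVP moves the cyclopropyl member's barrier by -9.5 kcal/mol and the hydrogen member's by -7.0 kcal/mol: the gap (the hydrogen member's barrier less the cyclopropyl member's) goes from -1.7 kcal/mol to +0.8 kcal/mol and so moves by 2.5 kcal/mol. Across 550 counted pairs of 320 reactions in this class, a barrier's move has a median size of 9.2 kcal/mol, a gap's move one of 1.0 kcal/mol, and eight of ten gaps move by no more than 2.0 kcal/mol; of the 342 pairs whose gap is called at B3LYP/def2-SVP, the order at B3LYP-D3(BJ)/def2-SVP is the same in 246, the reverse in 6 and too close to call in 90; this pair is one of those counted. Turning to a further pair of the class, the gap at B3LYP/def2-SVP carries over to B3LYP-D3(BJ)/def2-SVP as it is, within 2.0 kcal/mol in eight cases of ten; against a gap's 1.0 kcal/mol, a barrier's own median move is 9.2 kcal/mol: twice as much or more; none of these numbers says how accurate either level is. With 2.5 kcal/mol, the move of this pair's gap lies beyond the allowance of 2.0 kcal/mol; and the order that is called at B3LYP/def2-SVP cannot be called at B3LYP-D3(BJ)/def2-SVP.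

How often such an estimate holds was counted on some computed cases of the class; for further cases it may hold less often.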